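A methylsulfonyl group and a formyl group sit on or next to the reacting atoms of this reaction: `CS(=O)(=O)[C:5]([CH:9]=[CH2:4])=[CH2:3].O=C[CH:6]=[CH2:8]>>CS(=O)(=O)[C:5]1=[CH:9][CH2:4][C@@H:6](C=O)[CH2:8][CH2:3]1`. The step drawn here, read from left to right, is a Diels-Alder reaction.

The diene is `[CH2:4]=[CH:9][C:5](=[CH2:3])S(C)(=O)=O`, a chain of four carbons in the order C3, C5, C9, C4, with C5-C3 and C4-C9 drawn as its double bonds. The methylsulfonyl group is attached through its sulfur to C5, an inner carbon of that chain. C9, the other inner carbon, carries one hydrogen. C3 and C4 are the two methylene ends of the diene, and hydrogen is all they bear. The sulfonyl-bearing carbon therefore stands directly beside C3 and one carbon further along from C4.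

The partner is `[CH2:8]=[CH:6]C=O`, acrolein, with C6-C8 as its carbon-carbon double bond. C6 bears the formyl group and one hydrogen, and C8 is a methylene end.

Two bonds form. C4-C6 joins the diene end beside C9 to the carbon bearing the formyl group. C3-C8 joins the diene end beside C5 to the methylene end of acrolein. C4-C9 drops to a single bond, C5-C3 drops to a single bond, and C6-C8 drops to a single bond. C9-C5, single in the diene, rises to a double bond. At the saddle point the reacting atoms form a ring of six atoms, and the shape there is endo, with the formyl group s-cis to the C6-C8 double bond.

The product, `CS(=O)(=O)[C:5]1=[CH:9][CH2:4][C@@H:6](C=O)[CH2:8][CH2:3]1`, is new in having a six-membered carbon ring. The methylsulfonyl group now stands on C5, a carbon of the ring double bond, and the formyl group stands on C6, a ring carbon drawn with a defined configuration.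

Counted from the separated molecules: electronic energies, gas phase, geometries from B3LYP-D3(BJ)/def2-SVP throughout. 5.5 kcal/mol at B3LYP-D3(BJ)/def2-SVP, 9.6 kcal/mol at B3LYP-D3(BJ)/def2-TZVP: this step's barrier moves by +4.1 kcal/mol between the two. That move has a median of +4.1 kcal/mol in its class (3,831 steps computed alike) and runs from +3.3 kcal/mol to +5.1 kcal/mol in eight of ten: this step lies inside that span. A next step of this class computed alike: its barrier at B3LYP-D3(BJ)/def2-SVP plus the class's median, give or take 1.0 kcal/mol, is what to expect at B3LYP-D3(BJ)/def2-TZVP: it held in eight of ten or more of these steps. On this step itself 5.5 kcal/mol with the median added gives 9.6 kcal/mol, 0.0 kcal/mol from the 9.6 kcal/mol at B3LYP-D3(BJ)/def2-TZVP: within that allowance.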